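`C[N-:6][N+:1]#[C:4]C(F)(F)F.CO[C:2]#[C:5]C`

I start with the ring. Five atoms carry all the change: N6, N1, C4, C2 and C5. Three of them come from `C[N-:6][N+:1]#[C:4]C(F)(F)F`, where N6 bears the formal negative charge and a methyl group, N1 bears the formal positive charge, and C4 holds the trifluoromethyl group. The other two come from `CO[C:2]#[C:5]C`, where C2 carries the methoxy group and C5 carries a methyl group.

Now the product, `CO[c:2]1[c:4](C(F)(F)F)[n:1][n:6](C)[c:5]1C`. I trace its ring atom by atom. C2 is joined to C4. C4 is joined to N1. N1 is joined to N6. N6 is joined to C5. C5 is joined back to C2. So I know what has to happen. C4-C2 forms. N6-C5 forms. The triple bond C2-C5 of the alkyne ends up as a ring bond of the product. The triple bond C4-N1 does the same.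

That leaves my questions. Where on the path does the transition state lie? How high is it? How do the two new bonds stand at the start of the stretch, and how at its end? Does the path have a stop on the way?

I need conventions before I touch a number. For the bonds, bond orders are Wiberg bond orders in the IAO basis and charges are IAO charges. For the energies, barriers are counted from the complex of the two partners; unless something else is named they are given in electronic energy, in the gas phase, at B3LYP-D3(BJ)/def2-SVP.

I begin at the reactant end and look at the two gaps, the one between C4 and C2 and the one between N6 and C5. 2% into the stretch of the path in which the bonds change, the electronic energy at B3LYP-D3(BJ)/def2-SVP in the gas phase stands at 10.5 kcal/mol above the complex of the two partners; C4-C2 is 2.47 Å long (bond order 0.09), N6-C5 is 2.75 Å long (0.06).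

Next I want the top. I commit to its place on the path: the transition state lies at 16% of the stretch of the path in which the bonds change. In the calculation, judged by how far the bond changes have come, the transition state is early. The climb comes out as a 12.3 kcal/mol barrier in electronic energy above the complex of the two partners at B3LYP-D3(BJ)/def2-SVP in the gas phase. A single-point energy on the same geometry gives a 14.3 kcal/mol barrier in electronic energy above the complex of the two partners at ωB97M-V/def2-TZVP//B3LYP-D3(BJ)/def2-SVP in the gas phase.

Now the two new bonds, each on its own. For the carbon-carbon one, C4-C2 reaches half of its change at 37% of the stretch of the path in which the bonds change. For the nitrogen-carbon one, N6-C5 reaches half of its change at 52% of that stretch.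

Is there a stop on the way? As for the shape, the path runs in one stage.

What remains is the product end. I look at the same two contacts again, now as ring bonds, and at the energy beside them. 99% into the stretch of the path in which the bonds change, the electronic energy at B3LYP-D3(BJ)/def2-SVP in the gas phase stands at 91.4 kcal/mol below the complex of the two partners; C4-C2 is 1.44 Å long (bond order 1.22), N6-C5 is 1.42 Å long (1.16).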